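`CCOC(=O)/[CH:8]=[CH:5]\[CH2:3][N:7]=[N+:9]=[N-:6]`

The ethyl ester group sits on C8 and the azide group on C3, with C5 between them, in the step drawn as `CCOC(=O)/[CH:8]=[CH:5]\[CH2:3][N:7]=[N+:9]=[N-:6]>>CCOC(=O)[C@@H:8]([CH:5]=[CH2:3])[N:6]=[N+:9]=[N-:7]`. The step drawn here, read from left to right, is a [3,3]-sigmatropic shift of an allylic azide (Winstein rearrangement).

On the left stands an open chain: the ester carbonyl carbon is bonded to C8, C8 is double-bonded to C5, and C5 is bonded to C3. The ester group and C3 lie on the same side of that double bond, as the drawing fixes it. C8 and C5 carry one hydrogen each, and C3 carries two hydrogens. The azide group is a chain of three nitrogens, N7, N9 and N6, with C3 bonded to N7, a formal positive charge on the central N9 and a formal negative charge on the outer N6. On the right stands an isomer with the same atoms in a new order. N6-C8 forms, and it is the new bond of the product side. N7-C3 breaks, and N7 is now the outer nitrogen, with the formal negative charge. C3-C5 rises to a double bond. C3 is now the methylene end of a vinyl group on C8. C5-C8 drops to a single bond. C8 now holds four different groups: hydrogen, the ester group, the vinyl group and the azide group, and the product is drawn as one stereoisomer at that carbon.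

All energies are electronic energies in the gas phase; by reaction energy is meant the difference between the reactant and the product, each at its lowest located minimum; both levels are run on one set of geometries, from B3LYP-D3(BJ)/def2-SVP. This step's reaction energy is 4.7 kcal/mol at B3LYP-D3(BJ)/def2-SVP and 2.6 kcal/mol at ωB97M-V/def2-TZVP: a shift of -2.1 kcal/mol. Within the class, over 108 counted steps, the shift has a median of -1.6 kcal/mol, eight of ten from -2.5 kcal/mol to -0.5 kcal/mol; among those counted, this step lies inside that span. On a further step of the class, its reaction energy at B3LYP-D3(BJ)/def2-SVP less 1.6 kcal/mol stands for the one at ωB97M-V/def2-TZVP, give or take 1.1 kcal/mol (how far that span reaches from its median); what the margin covers is the shift's spread among the counted steps, not the error of either level. On this step: 4.7 kcal/mol less 1.6 kcal/mol gives 3.1 kcal/mol, where ωB97M-V/def2-TZVP gives 2.6 kcal/mol; the difference, 0.5 kcal/mol, is inside the margin.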